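Begin with what is drawn: `c1cc(Br)ccc1NC(=O)N[C@H](C(N(C[CH:4]=[CH2:9])c1[c:5]n(nc1)C(C)C)=O)C1CCCC1>>[c:5]12[C@H:4](CN(C([C@H](C3CCCC3)NC(=O)Nc3ccc(Br)cc3)=O)c2cnn1C(C)C)[CH2:9]`. C5 is a carbon of the pyrazole ring and carries the unpaired electron. It stands next to the ring nitrogen bearing the isopropyl group. On the neighbouring ring carbon sits the amide nitrogen, which also holds the allyl group. C4 is the internal alkene carbon of that allyl group, and C9 is its methylene end. What must change? C4-C5 forms, and C9-C4 becomes a single bond. In kind, the step is a five-membered ring closure by an aryl radical onto an allyl group.

What would one predict before any calculation? The forecaster reasoned that the radical on C5 should be very reactive. It expected the new carbon-carbon bond to be much stronger than the alkene bond lost, which would give an early transition state. The forecaster argued that wider exterior angles on a five-membered ring would turn the radical orbital further from the nitrogen substituent. It reasoned that reaching the alkene would therefore need extra distortion. The forecaster concluded that this cost should raise the barrier. It expected C4-C5 to remain long at the saddle point, and the tether should draw it somewhat shorter than in an intermolecular addition.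

Now the structures must answer. What does the alkene look like in the reactant? It has C9-C4 measuring 1.32 Å at the reactant end of the path. And at the transition state? The computed structure has C4-C5 at 2.26 Å at the saddle, alongside a C9-C4 distance of 1.35 Å at the transition state. The guess of 2.25 Å for C4-C5 lay 0.01 Å too short. What does the product side show? There the calculation finds C4-C5 of length 1.51 Å at the product end and a C9-C4 distance of 1.49 Å in the path's last minimum.

What is the barrier? For the energies, gas-phase electronic energy is meant, measured from the minimum on the reactant side. The source of the structures and energies is OrbMol v2, which is a neural network potential. The climb comes out as a barrier of 5.9 kcal/mol. The blind guess of 9.0 kcal/mol for the barrier ended up 3.1 kcal/mol too high. Where does the step finish? The computation finds a -30.0 kcal/mol reaction energy, from one end of the path to the other. The path was followed from a single starting conformer. The potential was built to copy ωB97M-V with def2-TZVPD.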